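Which bonds change when this acyl azide reacts, and how high is the barrier of the step? In `[N-:5]=[N+:3]=[N:2][C:4](=O)[c:8]1cc(F)cc(F)c1` the carbonyl carbon C4 bears three groups: the carbonyl oxygen, the azide group through N2, and a difluorophenyl ring through C8. The ring has six carbon atoms. The two ring carbons next to C8 and the ring carbon opposite C8 each carry hydrogen, and fluorine stands on the remaining two. The azide group is an unbranched chain of three nitrogen atoms: N2 is bonded to C4 and N3, N3 carries a formal positive charge, and the terminal N5 carries a formal negative charge. The reaction as drawn is `O=[C:4]([N:2]=[N+:3]=[N-:5])[c:8]1cc(F)cc(F)c1>>[N:5]#[N:3].O=[C:4]=[N:2][c:8]1cc(F)cc(F)c1`. The step drawn here, read from left to right, is a Curtius rearrangement.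

One molecule stands on the left of the arrow and two on the right: dinitrogen, `[N:5]#[N:3]`, and the isocyanate `O=[C:4]=[N:2][c:8]1cc(F)cc(F)c1`. Two bonds break in this step. C8-C4 breaks, which parts the ring from the carbonyl carbon. N2-N3 breaks, which parts the two outer nitrogen atoms from the chain. One bond forms: C8-N2, the new bond that places the ring on nitrogen. C4-N2 rises to a double bond, and N3-N5 rises to a triple bond. In the isocyanate, C4 now bears two double bonds, one to oxygen and one to N2, and N2 bears the ring. N3 and N5 now form dinitrogen, and neither carries a formal charge.

Electronic energies in the gas phase, barriers from the reactant at its lowest located minimum; both levels on geometries from B3LYP-D3(BJ)/def2-SVP. At B3LYP-D3(BJ)/def2-SVP this step's barrier is 41.3 kcal/mol, at B3LYP-D3(BJ)/def2-TZVP 34.5 kcal/mol: a move by -6.8 kcal/mol. Over 203 steps of the class, computed alike, that change has a median of -5.7 kcal/mol; its middle eight tenths run from -6.8 kcal/mol to -5.2 kcal/mol: this step lies at the lower edge of that span. The barrier at B3LYP-D3(BJ)/def2-SVP with the class's median added came within 1.1 kcal/mol of the barrier at B3LYP-D3(BJ)/def2-TZVP in eight of ten or more of these steps: allow for as much on a next step of the class. This step's own sum, 35.6 kcal/mol, misses its barrier at B3LYP-D3(BJ)/def2-TZVP by 1.1 kcal/mol: within the allowance.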